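`N#C[C:9]#[C:5][CH2:6][O:3][S@:4](=O)c1ccccc1`

The ring in which the bonds change has five atoms, C9, C5, C6, O3 and S4, and the reaction as drawn shows how they are joined: `N#C[C:9]#[C:5][CH2:6][O:3][S@:4](=O)c1ccccc1>>N#C[C:9](=[C:5]=[CH2:6])[S@@:4](=O)(c1ccccc1)=[O:3]`. On the left a chain runs from C9 through C5 and C6 to O3 and on to S4, which bears the phenyl ring and a further oxygen. The cyano group stands on C9. Joining the two ends of the chain closes the ring.

Which bonds must change? C9-S4 forms and C6-O3 breaks. The drawing shows more: C5-C6 rises to a double bond, O3-S4 rises to a double bond, and C9-C5 goes from a triple bond to a double bond. So the carbon chain moves from oxygen to sulfur, while O3 stays on S4. As drawn, from left to right, this step is a [2,3] rearrangement of a propargyl sulfinate to an allenyl sulfone.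

How high does the saddle point between these two structures lie? And does that height stay the same when the starting point of the count or the level of theory changes?

Unless the sentence names something else, read every energy as electronic energy at ωB97M-V/def2-TZVP on geometries from B3LYP-D3(BJ)/def2-SVP in the gas phase and every barrier as measured from the reactant at its lowest located minimum. On this footing, the calculation arrives at a 26.9 kcal/mol barrier in electronic energy above the reactant at its lowest located minimum at ωB97M-V/def2-TZVP//B3LYP-D3(BJ)/def2-SVP in the gas phase.

From where is that climb counted? A single molecule reacts here, so the left side of the drawing holds one species. The path itself begins in a minimum at its reactant end, and that minimum is a starting point of its own. The climb from it is a 26.9 kcal/mol barrier in electronic energy above the minimum at the reactant end of the path at ωB97M-V/def2-TZVP//B3LYP-D3(BJ)/def2-SVP in the gas phase.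

What does the level of theory do to this number? Level after level on the same structures (the saddle point and the minima on both sides, from B3LYP-D3(BJ)/def2-SVP), the barrier in electronic energy above the reactant at its lowest located minimum in the gas phase reads 33.0 kcal/mol at B3LYP-D3(BJ)/def2-SVP, 34.9 kcal/mol at M06-2X/6-311+G(d,p), 27.0 kcal/mol at ωB97X-D/def2-TZVP and 26.9 kcal/mol at ωB97M-V/def2-TZVP.

How far does each of these levels move the barrier away from the level of the geometries? In electronic energy in the gas phase, the change from B3LYP-D3(BJ)/def2-SVP to M06-2X/6-311+G(d,p)//B3LYP-D3(BJ)/def2-SVP raises the barrier, counted from the reactant at its lowest located minimum, by 1.9 kcal/mol. The next comparison keeps the same reference. In electronic energy in the gas phase, the change from B3LYP-D3(BJ)/def2-SVP to ωB97X-D/def2-TZVP//B3LYP-D3(BJ)/def2-SVP lowers the barrier, counted from the reactant at its lowest located minimum, by 6.0 kcal/mol.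

Where does the step lead? The right side of the drawing is `[CH2:6]=[C:5]=[C:9](C#N)[S:4](=O)(=[O:3])c1ccccc1`, in which C9 carries the cyano group and S4 and is doubly bonded to C5, while S4 carries the phenyl ring and two oxygens. How do the two ends of the path compare in energy? The path has a reaction energy that comes to 2.9 kcal/mol in electronic energy between the minima at the two ends of the path at B3LYP-D3(BJ)/def2-SVP in the gas phase. The step shows a reaction energy that comes to -11.6 kcal/mol in electronic energy between the minima at the two ends of the path at ωB97M-V/def2-TZVP//B3LYP-D3(BJ)/def2-SVP in the gas phase.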